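`O=[C:9]([N:7]=[N+:3]=[N-:6])[CH:2]1CC1`

Which of the bonds C2-N7, C2-C9 and N7-N3 have to be made or broken in `O=[C:9]([N:7]=[N+:3]=[N-:6])[CH:2]1CC1>>[N:6]#[N:3].O=[C:9]=[N:7][CH:2]1CC1`, and what margin does this step teach for a further step of its class?

The step drawn here, read from left to right, is a Curtius rearrangement.

C2-N7 is the new bond on the product side; C2-C9 and N7-N3 are gone. The reactant is cyclopropanecarbonyl azide: C9 carries a doubly bonded oxygen and is joined to N7, the inner end of the azide chain N7, N3, N6, with the formal positive charge on N3 and the formal negative charge on N6. C2 is the ring carbon bonded to C9; it bears one hydrogen and belongs to a three-membered carbon ring whose two other members are methylene carbons. C2 passes from C9 to N7. The product side holds two molecules. One is dinitrogen, with N3 and N6 joined by a triple bond. The other is cyclopropyl isocyanate, in which C9-N7 rises to a double bond beside the carbon-oxygen double bond.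

One set of geometries, optimised at B3LYP-D3(BJ)/def2-SVP, serves both levels; reaction energies are differences between the separate, relaxed molecules of the two sides; the comparison is of electronic energies in the gas phase. For this step the calculation gives a reaction energy of -39.7 kcal/mol at B3LYP-D3(BJ)/def2-SVP and of -44.2 kcal/mol at B3LYP-D3(BJ)/def2-TZVP, a shift of -4.5 kcal/mol. For this class (224 counted steps), the shift has its median at -4.8 kcal/mol; -5.4 kcal/mol to -4.5 kcal/mol holds eight of ten; among those counted, this step lies at the upper end of that span. For a further step of this class, the class's rule gives that step's reaction energy at B3LYP-D3(BJ)/def2-TZVP as the one at B3LYP-D3(BJ)/def2-SVP less 4.8 kcal/mol, usually to within 0.6 kcal/mol, as far as that span reaches from the median; it is the shift's spread that the margin measures: how near either level comes to the true value is another matter. Worked on this step, -39.7 kcal/mol less 4.8 kcal/mol makes -44.5 kcal/mol, where B3LYP-D3(BJ)/def2-TZVP gives -44.2 kcal/mol; the difference, 0.3 kcal/mol, is inside the margin.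

How often such an estimate holds was counted on some computed cases of the class; for further cases it may hold less often.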